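Question: how far can the median barrier of a class of reactions stand in for the barrier of one of its members, judged on the rearrangement `[H]/[N:2]=[C:9](\O)[CH2:1][N:7]=O>>O=[N:7][NH:2][C:9](O)=[CH2:1]`?

The answer starts from the structures. The reactant `[H]/[N:2]=[C:9](\O)[CH2:1][N:7]=O` carries a nitroso group on the methylene carbon C1. C1 is joined to C9, and C9 bears a hydroxyl group and a double bond to the imine nitrogen N2, which holds one hydrogen. In the product `O=[N:7][NH:2][C:9](O)=[CH2:1]` the nitroso nitrogen N7 sits on N2, and C1 has become a terminal methylene end. The drawings therefore require four changes. N2-N7 forms. C1-N7 breaks. C9-C1 rises to a double bond. N2-C9 drops to a single bond. The nitroso group moves from one end of the three-atom chain C1, C9, N2 to the other end, and the reacting atoms form a ring of four atoms at the transition state. Reactant and product hold the same count of double bonds as drawn.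

How high is the climb for this migration? For the energies a convention is needed: what follows is electronic energy at ωB97M-V/def2-TZVP on geometries from B3LYP-D3(BJ)/def2-SVP in the gas phase wherever nothing else is named, with each barrier counted from the minimum at the reactant end of the path. For the case itself the calculation finds a barrier of 38.7 kcal/mol in electronic energy above the minimum at the reactant end of the path at ωB97M-V/def2-TZVP//B3LYP-D3(BJ)/def2-SVP in the gas phase. Between the two ends of the path lies a reaction energy of 3.9 kcal/mol in electronic energy between the minima at the two ends of the path at ωB97M-V/def2-TZVP//B3LYP-D3(BJ)/def2-SVP in the gas phase.

Now the class, which is what a reader has at hand when nothing is known of the case itself. The members of the class share this much: N2-N7 forms, C1-N7 breaks, and C9-C1 and N2-C9 change their bond order, from one reactant molecule, in the RGD1 data set, computed anew at B3LYP-D3(BJ)/def2-SVP. Nothing else is shared by rule. The numbers of the class are counted over 43 of the reactions of this class from the RGD1 data set that we have computed anew, each with a path of our own that joins its two ends. The anchor is a median barrier of the class of 86.4 kcal/mol in electronic energy above the minimum at the reactant end of the path. Toward the bottom of the spread stands a 10th-percentile barrier of the class of 71.1 kcal/mol. The card also holds a median reaction energy of the class of 54.1 kcal/mol in electronic energy.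

What does the card say for this reaction when the reaction itself is left out? In the comparison, the class card's estimate of 86.5 kcal/mol for the barrier in electronic energy above the minimum at the reactant end of the path at ωB97M-V/def2-TZVP//B3LYP-D3(BJ)/def2-SVP in the gas phase, made without this reaction, came out 47.8 kcal/mol too high. How reliable is such an estimate over the set as a whole? The test of the card yields a mean absolute error of 9.7 kcal/mol for the card's own estimate of the barrier in electronic energy (the median of the other members), each member left out in turn, and for 28% of the members the left-out estimate lies within two kcal/mol of the calculated barrier.

The lengths come next, with the same question put to the two bonds between the reacting atoms. The card carries a median N2-N7 length of 1.81 Å at the transition states of the class and a 90th-percentile C1-N7 length of 1.95 Å. For the one bond, the class card's estimate of 1.81 Å for N2-N7 at the transition state, made without this reaction, came out 0.22 Å too short. For the other bond, the class card's estimate of 1.57 Å for C1-N7 at the transition state, made without this reaction, came out 0.77 Å too short. The optimised saddle point of this reaction has N2-N7 at 2.03 Å and C1-N7 at 2.34 Å at the transition state. How do the two bonds stand relative to one another there, and where on the path does the saddle point lie? To speak of progress a measure is needed: the bond orders are of Wiberg's kind, in the IAO basis, at B3LYP-D3(BJ)/def2-SVP. By that measure, C1-N7 is further along than N2-N7 at the transition state, and this is a central transition state.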